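The forecaster could see two drawn molecules, the list of bonds that change, and the name of the method. It could see no energy, no distance and no bond order. Partner A is `[O-:5][N+:7]#[C:3]C(F)(F)F`, which bears C3, O5 and N7, and partner B is `CO/[CH:4]=[CH:2]/[N+](=O)[O-]`, which bears C2 and C4.

What do the structures alone say? In partner A a trifluoromethyl group stands on C3, which is triply bonded to a positively charged N7, and N7 carries the negatively charged O5. In partner B a methoxy group stands on C4 and a nitro group on C2, across a double bond. In the product `CO[C@@H:4]1[O:5][N:7]=[C:3](C(F)(F)F)[C@H:2]1[N+](=O)[O-]` the new bonds C3-C2 and O5-C4 close a five-membered ring. Nothing breaks.

Which end would bond more readily? The forecaster reasoned that the methoxy group pushes electron density through the double bond toward the nitro-bearing carbon. It thought that this carbon would be the nucleophilic end of the alkene, and that the methoxy-bearing carbon would be the electrophilic end. The trifluoromethyl group should, in the forecaster's view, make the carbon end of the dipole electrophilic, with the oxygen end expected to be the nucleophile. The forecaster concluded that the carbon-carbon contact would be the tighter of the two at the saddle point, and that the oxygen contact would stay longer.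

How high would the climb be? The forecaster argued that the trifluoromethyl group should bring down the acceptor orbital of the dipole, and that the enol ether should push up the donor orbital of the alkene. It expected a small orbital gap from this. The forecaster pictured the transition state as central, since both new bonds would still be long and the ring would be only partly closed.

Now the geometry of the saddle point, where the reacting atoms form a ring of five atoms. On the carbon-carbon side the optimised structure has C3-C2 measuring 2.18 Å at the transition state. The forecast of 2.15 Å for C3-C2 was 0.03 Å too short, which counts as a hit.

On the oxygen side the same structure shows O5-C4 measuring 2.48 Å. For this second contact, the forecast of 2.45 Å for O5-C4 was 0.03 Å too short, which counts as a hit.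

How far have the bonds come at that point? A convention is needed here: by bond order is meant the Wiberg bond order in the IAO basis, by charge the IAO charge, at B3LYP-D3(BJ)/def2-SVP. In the calculation C3-C2 has made 30% of its change in bond order at the transition state, and O5-C4 has made 18% of its change in bond order. Averaged over both, the two forming bonds have made 24% of their change in bond order on average. On the place of the saddle point along the path, the blind forecast that the transition state would be central does not hold: the saddle point is early.

What does it cost each molecule to reach this shape? The energies need their convention too: what follows is electronic energy at ωB97M-V/def2-TZVP on geometries from B3LYP-D3(BJ)/def2-SVP in the gas phase wherever nothing else is named, with each barrier counted from the complex of the two partners. Bending the molecules into their shapes at the saddle point has its price, and the electronic distortion energy of partner A at B3LYP-D3(BJ)/def2-SVP in the gas phase, 17.4 kcal/mol, is larger than that of partner B, 6.1 kcal/mol. Against this stands an electronic interaction energy of -16.7 kcal/mol between the two distorted partners at the transition state at B3LYP-D3(BJ)/def2-SVP in the gas phase.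

How high is the climb itself? From the free molecules the calculation finds a 6.7 kcal/mol barrier in electronic energy above the separated molecules at B3LYP-D3(BJ)/def2-SVP in the gas phase. From the complex it comes out as a 16.6 kcal/mol barrier in electronic energy above the complex of the two partners at ωB97M-V/def2-TZVP//B3LYP-D3(BJ)/def2-SVP in the gas phase. The blind forecast of 11.0 kcal/mol for the barrier in electronic energy above the complex of the two partners at ωB97M-V/def2-TZVP//B3LYP-D3(BJ)/def2-SVP in the gas phase was 5.6 kcal/mol too low.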